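What could the forecaster see, and what not? It had the structures in front of it, the bonds that change, the level and the medium; it had no number of the calculation, neither an energy nor a length. So let us put on the board what it had, and read from there. The step is `CC[C:2]#[N+:7][CH2-:8].CS[C:6](C)=[CH2:3]>>CC[C:2]1=[N:7][CH2:8][CH2:3][C@@:6]1(C)SC`. As drawn, from left to right, this step is a 1,3-dipolar cycloaddition of a nitrile ylide to an alkene. Partner A is `[CH2-:8][N+:7]#[C:2]CC`, which bears C2, N7 and C8, and partner B is `[CH2:3]=[C:6](C)SC`, which bears C3 and C6.

We read the drawing before anything else. In partner A the chain runs from C2 through N7 to C8, and C2 carries an ethyl group. In partner B the carbon C6 carries a methyl group and a methylthio group, while C3 is the terminal methylene. Two bonds form, C2-C6 and C8-C3, and C6-C3 drops to a single bond. The product on the right has a ring of five atoms, with a double bond between C2 and N7.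

Now we follow the forecaster's thinking. The forecaster judged partner A to be a very reactive dipole and expected a small intrinsic barrier. It reasoned that the two new sigma bonds and the imine would release a large amount of energy. The forecaster concluded that the transition state would therefore be early. Two factors should lift the barrier above that small intrinsic value. The forecaster thought that an electron-rich alkene would be a poor partner for a donor orbital on C8. It also reasoned that the two substituents on C6 would penalise the approach of C2.

The same thinking should reach the two lengths. The forecaster expected C8-C3 to be clearly the better developed of the two new bonds. It reasoned that the carbanionic C8 would reach the unsubstituted C3 more readily than C2 would reach C6. It expected C2-C6 to stay long because of the substituents on C6 and the electron donation from sulfur. Both distances should remain far from those of finished bonds, the forecaster expected, and that too would mean an early transition state.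

Now we turn to the calculation, and to the saddle point itself. The path runs in one stage. For the bond between C2 and C6, the optimised structure has a C2-C6 distance of 2.43 Å at the transition state. The forecast of 2.45 Å for C2-C6 is 0.02 Å longer than the calculated value and counts as a hit. For the other new bond, the computed geometry has a C8-C3 distance of 2.49 Å. The forecast of 2.15 Å for C8-C3 is 0.34 Å shorter than the calculated value. C8-C3 at the transition state, 2.49 Å, is longer than C2-C6, 2.43 Å. The forecast that C8-C3 would be clearly the better developed bond does not hold for these lengths. For scale, we write beside them a C2-C6 distance of 1.54 Å at the product end of the path and a C8-C3 distance of 1.54 Å.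

How far have these bonds come? For that question we take bond orders, and the bond orders are of Wiberg's kind, in the IAO basis and the charges are IAO charges, at B3LYP-D3(BJ)/def2-SVP. The two new bonds stand at a C2-C6 bond order of 0.21 at the transition state and a C8-C3 bond order of 0.24. The two forming bonds have made 23% of their change in bond order on average. The step has a synchronicity of 0.94 at the transition state. Two other bonds belong on the board here, with a C6-C3 bond order of 1.67 at the transition state and a C8-N7 bond order of 1.44. The blind forecast that the transition state would be early holds: the saddle point is early.

What about charge between the partners? Partner A has given up 0.14 e of charge at the transition state, and partner B has taken up 0.14 e of charge at the transition state.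

That leaves the energies, so we fix our convention: unless the sentence names something else, read every energy as enthalpy at ωB97M-V/def2-TZVP on geometries from B3LYP-D3(BJ)/def2-SVP in the gas phase and every barrier as measured from the separated molecules. Between the two ends of the step, the calculation has a reaction energy of -72.6 kcal/mol at ωB97M-V/def2-TZVP//B3LYP-D3(BJ)/def2-SVP in the gas phase, in enthalpy, between the separate, relaxed molecules of the two sides. What does it cost to bend each partner into its shape at the saddle point, and what comes back? The 10.4 kcal/mol of electronic energy to distort partner A, the 6.1 kcal/mol of electronic energy to distort partner B and the electronic interaction energy of -14.3 kcal/mol between them add up to the barrier of 2.2 kcal/mol in electronic energy above the separated molecules at B3LYP-D3(BJ)/def2-SVP in the gas phase. The electronic distortion energy of partner B at B3LYP-D3(BJ)/def2-SVP in the gas phase, 6.1 kcal/mol, is smaller than that of partner A, 10.4 kcal/mol.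

Last comes the climb itself. On the geometries optimised at B3LYP-D3(BJ)/def2-SVP, the saddle point's and those of the minima on both sides, the barrier in enthalpy above the separated molecules in the gas phase comes to 2.8 kcal/mol at B3LYP-D3(BJ)/def2-SVP, 5.2 kcal/mol at M06-2X/6-311+G(d,p), 3.8 kcal/mol at M06-2X/6-31G(d), 6.8 kcal/mol at M06-2X/def2-TZVP and 6.0 kcal/mol at ωB97M-V/def2-TZVP. The blind forecast of 9.0 kcal/mol for the barrier in enthalpy above the separated molecules at ωB97M-V/def2-TZVP//B3LYP-D3(BJ)/def2-SVP in the gas phase lies 3.0 kcal/mol over the calculated value.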